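In the dipole `[O-:5][N+:4]#[C:7]C(F)(F)F` a trifluoromethyl group sits on C7, which is joined through N4 to the terminal oxygen O5. In the alkene `O=C/[CH:1]=[CH:6]/C(F)(F)F` the aldehyde group sits on C1 and a second trifluoromethyl group on C6. The product `O=C[C@H:1]1[O:5][N:4]=[C:7](C(F)(F)F)[C@@H:6]1C(F)(F)F` holds both partners in one ring. C7-C6 forms and O5-C1 forms in the same step, while C6-C1 drops to a single bond and N4-C7 drops to a double bond. At the saddle point the reacting atoms form a ring of five atoms, and the enal is s-cis.

From the structures, the forecaster reasoned that both partners are electron-poor, so that the donor-acceptor interaction between them should be weakened. It reasoned that this would place the barrier above that of an addition to a plain alkene. The forecaster also thought that the dipole is reactive by nature and would cost few distortions, so that the barrier should stay moderate. The s-cis arrangement was expected to add nothing of weight. For the reaction energy, the forecaster argued that two pi bonds would be traded for two sigma bonds, which should release much energy. It expected the adjacent trifluoromethyl groups on the ring to take a small part of that back.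

Throughout, energies are given in electronic energy at ωB97M-V/def2-TZVP//B3LYP-D3(BJ)/def2-SVP in the gas phase, unless something else is named, and a barrier is counted from the separated molecules. For this saddle point the calculation finds a 9.6 kcal/mol barrier in electronic energy above the separated molecules at ωB97M-V/def2-TZVP//B3LYP-D3(BJ)/def2-SVP in the gas phase. The blind forecast of 15.0 kcal/mol for the barrier in electronic energy above the separated molecules at ωB97M-V/def2-TZVP//B3LYP-D3(BJ)/def2-SVP in the gas phase was 5.4 kcal/mol too high. Across to the ring product lies a -52.4 kcal/mol reaction energy in electronic energy between the separate, relaxed molecules of the two sides at ωB97M-V/def2-TZVP//B3LYP-D3(BJ)/def2-SVP in the gas phase. On that side of the step, the blind forecast of -48.0 kcal/mol for the reaction energy in electronic energy between the separate, relaxed molecules of the two sides at ωB97M-V/def2-TZVP//B3LYP-D3(BJ)/def2-SVP in the gas phase was 4.4 kcal/mol too high.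

The same saddle point carries other values when the geometries are kept and the energy is evaluated anew: the barrier in electronic energy above the separated molecules in the gas phase, always with the saddle point and the minima on both sides as optimised at B3LYP-D3(BJ)/def2-SVP, comes to 4.0 kcal/mol at B3LYP-D3(BJ)/def2-SVP, 9.9 kcal/mol at B3LYP/6-31G(d), 6.4 kcal/mol at M06-2X/6-31G(d), 12.2 kcal/mol at M06-2X/def2-TZVP and 9.6 kcal/mol at ωB97M-V/def2-TZVP. The shifts between these values come next, one at a time. To begin, going from B3LYP-D3(BJ)/def2-SVP to B3LYP/6-31G(d)//B3LYP-D3(BJ)/def2-SVP, in electronic energy in the gas phase, raises the barrier, counted from the separated molecules, by 6.0 kcal/mol. With another functional, going from B3LYP-D3(BJ)/def2-SVP to M06-2X/6-31G(d)//B3LYP-D3(BJ)/def2-SVP, in electronic energy in the gas phase, raises the barrier, counted from the separated molecules, by 2.5 kcal/mol. Finally, going from B3LYP-D3(BJ)/def2-SVP to M06-2X/def2-TZVP//B3LYP-D3(BJ)/def2-SVP, in electronic energy in the gas phase, raises the barrier, counted from the separated molecules, by 8.2 kcal/mol.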